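The one bond that has to be made in `C[C:7]#[N+:4][N-:3]/[C:8](C)=[N:5]/c1ccc(C(F)(F)F)cc1>>C[c:7]1[n:4][n:3][c:8](C)[n:5]1-c1ccc(C(F)(F)F)cc1` is C7-N5, and nothing has to break outright. Look at what the left side offers. C7 carries a methyl group and is triply bonded to N4, which holds the formal plus charge. N3 holds the formal minus charge and is tied to C8, which carries the other methyl group. C8 is doubly bonded to N5, and N5 carries the benzene ring with its trifluoromethyl group. When C7-N5 forms, the chain C7, N4, N3, C8, N5 closes on itself. The product has a five-membered ring, and both formal charges are gone. The bookkeeping goes on from there: N3-C8 rises to a double bond, C8-N5 drops to a single bond, and C7-N4, triple on the left, ends as a ring bond.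

As drawn, from left to right, this step is a ring closure of an N-imidoyl nitrile imine to a 4H-1,2,4-triazole.

A chemist planning around this step asks some plain things. How high is the barrier? When somebody quotes that height, how much does the figure move with the choices behind it? And where does the step end up?

For the terms: unless something else is named, an energy here is an electronic energy at ωB97M-V/def2-TZVP on geometries from B3LYP-D3(BJ)/def2-SVP in the gas phase, and a barrier is counted from the reactant at its lowest located minimum. This saddle point comes with a barrier of 4.4 kcal/mol in electronic energy above the reactant at its lowest located minimum at ωB97M-V/def2-TZVP//B3LYP-D3(BJ)/def2-SVP in the gas phase.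

That is one figure for one saddle point, and the same saddle point can be quoted in other ways. Keep the geometries and swap the method used for the energy. On the geometries optimised at B3LYP-D3(BJ)/def2-SVP, the saddle point's and those of the minima on both sides, the barrier in electronic energy above the reactant at its lowest located minimum in the gas phase comes to 5.5 kcal/mol at B3LYP-D3(BJ)/def2-SVP, 6.6 kcal/mol at M06-2X/def2-TZVP, 5.6 kcal/mol at PBE0-D3(BJ)/def2-SVP, 5.6 kcal/mol at ωB97X-D/def2-SVP and 4.4 kcal/mol at ωB97M-V/def2-TZVP.

Three of these methods can also be held against the one that produced the geometries. For the first of them, set against B3LYP-D3(BJ)/def2-SVP, M06-2X/def2-TZVP//B3LYP-D3(BJ)/def2-SVP raises the barrier, counted from the reactant at its lowest located minimum, by 1.1 kcal/mol, both in electronic energy in the gas phase. For the remaining two, set against B3LYP-D3(BJ)/def2-SVP, PBE0-D3(BJ)/def2-SVP//B3LYP-D3(BJ)/def2-SVP moves the barrier, counted from the reactant at its lowest located minimum, by 0.1 kcal/mol, which counts as about the same, both in electronic energy in the gas phase, and set against B3LYP-D3(BJ)/def2-SVP, ωB97X-D/def2-SVP//B3LYP-D3(BJ)/def2-SVP moves the barrier, counted from the reactant at its lowest located minimum, by 0.1 kcal/mol, which counts as about the same, both in electronic energy in the gas phase.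

The last thing varied is what surrounds the molecule. Two solvents come in, each with two models. With the first solvent, going from the gas phase to a conductor-like polarizable continuum model of acetonitrile at B3LYP-D3(BJ)/def2-SVP, in electronic energy, moves the barrier, counted from the reactant at its lowest located minimum, by 0.8 kcal/mol, which counts as about the same, and going from the gas phase to the SMD (solvation model based on density) continuum model of acetonitrile at B3LYP-D3(BJ)/def2-SVP, in electronic energy, moves the barrier, counted from the reactant at its lowest located minimum, by 0.9 kcal/mol, which counts as about the same. With the second solvent, going from the gas phase to a conductor-like polarizable continuum model of toluene at B3LYP-D3(BJ)/def2-SVP, in electronic energy, moves the barrier, counted from the reactant at its lowest located minimum, by 0.4 kcal/mol, which counts as about the same, and going from the gas phase to the SMD (solvation model based on density) continuum model of toluene at B3LYP-D3(BJ)/def2-SVP, in electronic energy, moves the barrier, counted from the reactant at its lowest located minimum, by 0.6 kcal/mol, which counts as about the same.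

That leaves the other end of the path, the ring as drawn on the right.

The step has a reaction energy of -49.0 kcal/mol in electronic energy between the minima at the two ends of the path at B3LYP-D3(BJ)/def2-SVP in the gas phase. The step shows a reaction energy of -56.2 kcal/mol in electronic energy between the minima at the two ends of the path at ωB97M-V/def2-TZVP//B3LYP-D3(BJ)/def2-SVP in the gas phase.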